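`C=[CH:8]C.[H]/N=[C:3](/C)[N:9](C)O`

On the reacting atoms as drawn: a methyl and a hydrogen sit on the alkene carbon C8, a methyl and an imine nitrogen on C3, a methyl and a hydroxy group on N9: `C=[CH:8]C.[H]/N=[C:3](/C)[N:9](C)O>>C[NH:9]O.[H]/N=[C:3](/C)[C:8](=C)C`. A class here gathers steps in which the same bonds change; in this step a carbon-carbon bond forms, a hydrogen-nitrogen bond forms, a carbon-hydrogen bond breaks and a carbon-nitrogen bond breaks; its fellow members are steps that start from two molecules, from a public data set, recomputed here. The class takes in which changing bonds share an atom and leaves out all else in a structure; in size the members go up to 10 non-hydrogen atoms. One molecule, `C=[CH:8]C`, is propene: C8 is its inner alkene carbon, joined by the double bond to a methylene end. The other, `[H]/N=[C:3](/C)[N:9](C)O`, is an open chain in which C3 has a double bond to the imine nitrogen, and that nitrogen carries its own hydrogen. C3 and N9 are joined by a single bond, and N9 has no hydrogen on it. C8-H8 breaks at the alkene carbon, and N9-C3 breaks at the nitrogen that carries the hydroxy group. C3-C8 forms between the two carbons, and N9-H8 forms at that same nitrogen. At the saddle point the reacting atoms form a ring of four atoms: C3, C8, H8 and N9. New in `[H]/N=[C:3](/C)[C:8](=C)C` is the bond that puts the alkene carbon C8 on the imine carbon C3. New in `C[NH:9]O` is the former H8 on N9, in the place that C3 held. Both barriers are electronic energies in the gas phase, counted from the separated molecules, on geometries from B3LYP-D3(BJ)/def2-SVP. From B3LYP-D3(BJ)/def2-SVP to ωB97M-V/def2-TZVP this step's barrier goes from 76.4 kcal/mol to 82.3 kcal/mol: by +5.9 kcal/mol. In its class, 130 steps computed alike, the same change comes to +4.6 kcal/mol in the median and to between +3.1 kcal/mol and +6.4 kcal/mol in eight of ten: this step lies inside that span. For a next step of this class computed alike, add the class's median to its barrier at B3LYP-D3(BJ)/def2-SVP and allow 1.8 kcal/mol either way for the barrier at ωB97M-V/def2-TZVP: in the class itself that held for eight of ten or more of the steps. Taken as it is, this step's barrier at B3LYP-D3(BJ)/def2-SVP misses the one at ωB97M-V/def2-TZVP by 5.9 kcal/mol; once the median is added the distance is 1.3 kcal/mol (the sum: 81.0 kcal/mol): within the allowance. This step is itself among the 130 steps counted.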